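How high is the barrier when the two aromatic rings of this urea turn about the bond that joins them? The answer starts from the drawing. `N([C@H]1COC(C)(C)O[C@H]1c1ccccc1)C(=O)[NH:5][c:7]1ccc[cH:10][c:8]1-[c:9]1[cH:6]ccc[c:4]1[Cl:1]` The urea is bound through N5 to C7 of the first aromatic ring, and its other nitrogen sits on a saturated ring holding two oxygens, a phenyl group and a carbon with two methyl groups. The moving part is C8-C9, the bond between the aromatic rings. What happens here is the passage of two linked aromatic rings through one plane. Of the four atoms beside the axis, C7 bears a nitrogen substituent, C10 bears a hydrogen, C4 bears a chlorine and C6 bears a hydrogen. OrbMol v2 (a neural network potential) gave both geometries and energies.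

The forecaster read the first ring as carrying the urea nitrogen N5 on C7 and the second as carrying the chlorine Cl1 on C4, with a plain hydrogen on the other side of each. The forecaster pictured the rings at the start as well twisted but short of perpendicular, with the hydrogen on N5 leaning toward the chlorinated ring and pulling the angle somewhat acute. The assigned passage looked like the easier, opposite-sided one, in which N5 met H6 and Cl1 met H10 rather than N5 meeting Cl1. Even so, it held two separate clashes, and the forecaster judged chlorine against hydrogen the harder of them, the nitrogen contact being softer as the urea could turn out of its ring plane. At the top, the forecaster pictured the central bond stretching, the outer bonds splaying and the rings buckling, leaving the form not truly planar. Losing the contact from the start added a little, regained conjugation between the rings took a little away, and the forecaster committed to a figure on those terms.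

The calculation then follows C8-C9 from the starting form to the final form. At the top of the barrier C7 faces C6 and C10 faces C4. A second flat form, C7 beside C4, was left out. The twist of one ring against the other moves from about 75° through 2° at the top of the barrier to about 75°. For the twist at the start the forecast was 70°, about 5° too narrow. The potential stands in for ωB97M-V in def2-TZVPD. The torsion angle C7-C8-C9-C4 measures 177° at the top of the barrier. C8-C9 goes from 1.49 Å through 1.52 Å at the top of the barrier to 1.49 Å. The angle C8-C9-C4 runs from 123° through 127° at the top of the barrier to 123°. At the top of the barrier, where C7 meets C6, N5···H6 is down to 2.02 Å. On the edge where C10 faces C4, the closest contact at the top of the barrier is H10···Cl1 at 2.21 Å. N5-C7 turns as well on the way. Counting starts at the first minimum, in gas-phase electronic energy. The path crosses a saddle point 20.9 kcal/mol above the start. The barrier comes from a single starting conformer. The end minus the start is 0.5 kcal/mol, too little to call one the lower. The forecast of 14.0 kcal/mol for the barrier was 6.9 kcal/mol too low.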